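Two bonds to keep straight in `C[SiH:1](C)[C@H:8]1[CH:5]=[CH:7][CH:9]=[C:4]1c1ccc(Cl)cc1>>C[SiH:1](C)[C@@H:5]1[CH:8]=[C:4](c2ccc(Cl)cc2)[CH:9]=[CH:7]1`: Si1-C5 forms and Si1-C8 breaks. The step drawn here, read from left to right, is a [1,5]-sigmatropic shift of a silyl group around a cyclopentadiene ring. Silicon carries two methyl groups and a hydrogen, and in the reactant it is bonded to C8, the ring carbon joined to both C5 and C4. C4 bears the chlorophenyl group. In the product silicon is bonded to C5, and the chlorophenyl group is still on C4. The ring double bonds have to change places as well. C5-C7 drops to a single bond and C9-C4 drops to a single bond, while C7-C9 rises to a double bond and C8-C4 rises to a double bond. The ring has five carbons on both sides as drawn.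

Geometries next: the saddle point and the minima on both sides were optimised at B3LYP-D3(BJ)/def2-SVP in the gas phase, and each other level below is a single point on those structures. What I want from these notes: how high does the saddle point stand over the reactant? What is the reaction energy between the two sides? How far do those two numbers differ when the level is swapped and the structures stay put?

Convention before any number: the level is B3LYP-D3(BJ)/def2-SVP in the gas phase and the energies are given in electronic energy, unless something else is named; a barrier is counted from the reactant at its lowest located minimum. The climb from `C[SiH](C)[C@H]1C=CC=C1c1ccc(Cl)cc1` to the saddle point comes out as a barrier of 16.0 kcal/mol in electronic energy above the reactant at its lowest located minimum at B3LYP-D3(BJ)/def2-SVP in the gas phase. For the step across to `C[SiH](C)[C@H]1C=CC(c2ccc(Cl)cc2)=C1`, the calculation finds a 2.1 kcal/mol reaction energy in electronic energy between the separate, relaxed molecules of the two sides at B3LYP-D3(BJ)/def2-SVP in the gas phase. Those two are my reference for every shift below.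

Basis sets come next, with the functional kept. Single points on the same structures give a barrier of 15.9 kcal/mol in electronic energy above the reactant at its lowest located minimum at B3LYP-D3(BJ)/6-31G(d)//B3LYP-D3(BJ)/def2-SVP in the gas phase. Across the step they give a 2.1 kcal/mol reaction energy in electronic energy between the separate, relaxed molecules of the two sides at B3LYP-D3(BJ)/6-31G(d)//B3LYP-D3(BJ)/def2-SVP in the gas phase. In electronic energy in the gas phase, the change from B3LYP-D3(BJ)/def2-SVP to B3LYP-D3(BJ)/6-31G(d)//B3LYP-D3(BJ)/def2-SVP moves the barrier, counted from the reactant at its lowest located minimum, by 0.1 kcal/mol, which counts as about the same.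

Next basis set, same functional again. The new single points give a barrier of 15.7 kcal/mol in electronic energy above the reactant at its lowest located minimum at B3LYP-D3(BJ)/def2-TZVP//B3LYP-D3(BJ)/def2-SVP in the gas phase. Across the step they give a 1.7 kcal/mol reaction energy in electronic energy between the separate, relaxed molecules of the two sides at B3LYP-D3(BJ)/def2-TZVP//B3LYP-D3(BJ)/def2-SVP in the gas phase. In electronic energy in the gas phase, the change from B3LYP-D3(BJ)/def2-SVP to B3LYP-D3(BJ)/def2-TZVP//B3LYP-D3(BJ)/def2-SVP moves the barrier, counted from the reactant at its lowest located minimum, by 0.3 kcal/mol, which counts as about the same.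

Last swap: functional and basis set both differ here, and I keep it as a change of whole level, nothing finer. Its single points give a barrier of 16.2 kcal/mol in electronic energy above the reactant at its lowest located minimum at ωB97X-D/6-311+G(d,p)//B3LYP-D3(BJ)/def2-SVP in the gas phase. Across the step they give a 1.8 kcal/mol reaction energy in electronic energy between the separate, relaxed molecules of the two sides at ωB97X-D/6-311+G(d,p)//B3LYP-D3(BJ)/def2-SVP in the gas phase. In electronic energy in the gas phase, the change from B3LYP-D3(BJ)/def2-SVP to ωB97X-D/6-311+G(d,p)//B3LYP-D3(BJ)/def2-SVP moves the barrier, counted from the reactant at its lowest located minimum, by 0.2 kcal/mol, which counts as about the same.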